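Bonds to make and break, read off `NC(=O)C[N:8]1C[CH2:5]1>>NC(=O)C[NH+:8]1C[CH-:5]1`: N8-H5 forms and C5-H5 breaks. The steps classed with this one are steps that start from one molecule, taken from two public data sets and computed anew; they share one pattern of bonds with it: a hydrogen-nitrogen bond forms and a carbon-hydrogen bond breaks. Membership goes by the changing bonds and by which of them share an atom, not by what else the molecule bears; the largest member has 9 non-hydrogen atoms.

The reactant is a small molecule of two parts, a ring and a side chain. The ring is an aziridine, three-membered: N8, C5 and one other carbon, with both carbons drawn as methylene groups. C5 carries H5 and one other hydrogen. N8 is a neutral tertiary amine nitrogen with three bonds to carbon, two to the ring carbons and one to the methylene group of the side chain, and it bears no hydrogen. From that methylene group the side chain runs to a carbonyl carbon, part of a primary amide group whose nitrogen bears two hydrogens. N8 and C5 are direct neighbours in the ring, and H5 passes from one to the other. The product is new in two places: N8 now bears the former H5 as its fourth bond and a formal positive charge, and C5 is left with one hydrogen, its two ring bonds and a formal negative charge. The opposite charges stand on adjacent atoms, and the molecule as a whole is neutral.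

Barriers from the minimum at the reactant end of the path, in electronic energy, in the gas phase, on geometries optimised at B3LYP-D3(BJ)/def2-SVP. This step's barrier reads 71.4 kcal/mol at M06-2X/def2-TZVP and 69.2 kcal/mol at ωB97M-V/def2-TZVP, a move by -2.2 kcal/mol. Of its class 223 steps are computed alike: for them that move has a median of -1.2 kcal/mol, and eight of ten lie between -2.5 kcal/mol and 0.0 kcal/mol: this step lies inside that span. A median move of -1.2 kcal/mol is less than the scatter around it: the allowance counts for more than the median; the barrier at ωB97M-V/def2-TZVP of a next step computed alike is estimated by its barrier at M06-2X/def2-TZVP with the class's median added, give or take 1.3 kcal/mol: in the class itself that held for eight of ten or more of the steps. This step's own barriers, 71.4 kcal/mol at M06-2X/def2-TZVP and 69.2 kcal/mol at ωB97M-V/def2-TZVP, differ by 2.2 kcal/mol; with the median added the sum reads 70.2 kcal/mol and misses by 1.0 kcal/mol: within the allowance. This step belongs to the 223 steps counted.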